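`CC(=O)[N-:7]/[N+:9](C)=[N:2]/C.N#CC[C:1]#[CH:8]`

An acetyl group sits on N7, a methyl group sits on N2, and N9, which stands between those two nitrogens, carries a second methyl group. On the alkyne, C1 bears a cyanomethyl group and C8 bears a single hydrogen. Partner A is `C/[N:2]=[N+:9](\C)[N-:7]C(C)=O`, which bears N2, N7 and N9, and partner B is `[CH:8]#[C:1]CC#N`, which bears C1 and C8. The whole reaction is `CC(=O)[N-:7]/[N+:9](C)=[N:2]/C.N#CC[C:1]#[CH:8]>>CC(=O)[N:7]1[N:9](C)[N:2](C)[C:1](CC#N)=[CH:8]1`.

As drawn, from left to right, this step is a 1,3-dipolar cycloaddition of an azimine to an alkyne.

Which bonds have to change? Two bonds must form, N2-C1 and N7-C8. As drawn, N2-N9 drops to a single bond and C1-C8 drops to a double bond. The product holds a five-membered ring.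

What would one expect from these structures alone? The forecaster reasoned that the acetyl group would drain charge from N7, yet it judged N7 the more electron-rich end of the dipole. The forecaster reasoned that C8 would be the least encumbered reacting atom and the more electrophilic alkyne carbon. The forecaster thought that the methyl group on N2 and the cyanomethyl group on C1 would hold that pair back slightly. One would then expect N7-C8 to be the shorter bond at the transition state and to be further along than N2-C1. The forecaster assumed that both bonds would form in one event. The forecaster judged that the azimine would be a reactive dipole and that the unactivated alkyne would pay a bending cost on its way to the ring.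

What does the saddle point look like? The path has a single stage, and the optimised structure there has lengths of 2.25 Å for N2-C1 and 2.06 Å for N7-C8 at the transition state. The forecast of 2.30 Å for N2-C1 came out 0.05 Å too long, which counts as a hit. The forecast of 2.15 Å for N7-C8 came out 0.09 Å too long, which counts as a hit. The finished ring carries N2-C1 at 1.40 Å at the product end of the path and N7-C8 at 1.42 Å.

How far has each bond changed by the saddle point? By bond order is meant the Wiberg bond order in the IAO basis, by charge the IAO charge, at B3LYP-D3(BJ)/def2-SVP. On that scale, N2-C1 stands at 27% of its change in bond order at the transition state, and N7-C8 stands at 34% of its change in bond order. The blind forecast that N7-C8 would be further along than N2-C1 at the transition state has the numbers leaning in its favour: they put N7-C8 ahead, though not by enough on every measure for a firm call. The two forming bonds have made 30% of their change in bond order on average at the transition state, and this is an early transition state. The multiple bonds of the two partners appear there as N2-N9 with a bond order of 1.39 at the transition state and C1-C8 with a bond order of 2.47.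

How high is the climb? The level is ωB97M-V/def2-TZVP//B3LYP-D3(BJ)/def2-SVP in the gas phase, the energies are given in free energy (low modes after Grimme, 1 atm) and a barrier is counted from the complex of the two partners, unless something else is named. The calculation gives a 25.6 kcal/mol barrier in free energy (low modes after Grimme, 1 atm) above the complex of the two partners at ωB97M-V/def2-TZVP//B3LYP-D3(BJ)/def2-SVP in the gas phase. The blind forecast of 21.0 kcal/mol for the barrier in free energy (low modes after Grimme, 1 atm) above the complex of the two partners at ωB97M-V/def2-TZVP//B3LYP-D3(BJ)/def2-SVP in the gas phase came out 4.6 kcal/mol too low.

What does it cost to bend each partner into shape? The electronic distortion energy of partner B at B3LYP-D3(BJ)/def2-SVP in the gas phase, 11.7 kcal/mol, is larger than that of partner A, 7.1 kcal/mol. The 7.1 kcal/mol of electronic energy to distort partner A, the 11.7 kcal/mol of electronic energy to distort partner B and the electronic interaction energy of -12.8 kcal/mol between them add up to the barrier of 6.0 kcal/mol in electronic energy above the separated molecules at B3LYP-D3(BJ)/def2-SVP in the gas phase.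

Which frontier pairing lies closer? The gap from the HOMO of partner B to the LUMO of partner A at B3LYP-D3(BJ)/def2-SVP, 6.0 eV, is smaller than the gap from the HOMO of partner A to the LUMO of partner B at B3LYP-D3(BJ)/def2-SVP, 6.5 eV.

Where does the step end? The path finishes with a reaction energy that comes to -41.7 kcal/mol in free energy (low modes after Grimme, 1 atm) between the minima at the two ends of the path at ωB97M-V/def2-TZVP//B3LYP-D3(BJ)/def2-SVP in the gas phase.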